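In the reaction `C[CH:4]([C-:8]=[NH2+:5])[C:6](=O)O>>C/[CH:4]=[C:8](/[C:6](=O)O)[NH2:5]`, C4 of the reactant carries a methyl group, one hydrogen and the carboxylic acid group through its carbon C6, and its fourth bond leads to C8. The steps of one class all share one pattern of changing bonds between the same elements; in this step a carbon-carbon bond forms, a carbon-carbon bond breaks, a carbon-carbon single bond becomes a double bond and a carbon-nitrogen double bond becomes a single bond; the members are steps that start from one molecule, taken from a public data set and computed anew. For the class it counts which bonds change and which of them share an atom, nothing else in the molecule; no member has more than 10 non-hydrogen atoms. C8 bears no hydrogen and a formal negative charge, and it is doubly bonded to N5, which bears two hydrogens and a formal positive charge; the two charges cancel in the reactant as drawn. C6-C4 breaks and C6-C8 forms, so the carboxylic acid group passes from C4 to its neighbour C8 across one carbon-carbon bond. In the same step, C8-N5 drops to a single bond and C8-C4 rises to a double bond. At the saddle point, C4, C6 and C8 form a three-membered ring, and N5 lies outside it. The product `C/[CH:4]=[C:8](\[NH2:5])[C:6](=O)O` carries no formal charges, and what is new in it is the C6-C8 bond and the double bond between C8 and C4. C4 now bears the methyl group and one hydrogen, while C8 bears the amino group and the carboxylic acid group. Electronic energies in the gas phase, barriers from the minimum at the reactant end of the path; both levels on geometries from B3LYP-D3(BJ)/def2-SVP. Between M06-2X/def2-TZVP and ωB97M-V/def2-TZVP this step's barrier moves by +1.9 kcal/mol: from 22.7 kcal/mol to 24.6 kcal/mol. Over 137 steps of the class, computed alike, that change has a median of +2.1 kcal/mol; its middle eight tenths run from +1.2 kcal/mol to +2.8 kcal/mol: this step lies inside that span. The barrier at ωB97M-V/def2-TZVP of a next step computed alike is estimated by its barrier at M06-2X/def2-TZVP with the class's median added, give or take 0.9 kcal/mol: the sum lay that near in eight of ten or more of the steps counted. Taken as it is, this step's barrier at M06-2X/def2-TZVP misses the one at ωB97M-V/def2-TZVP by 1.9 kcal/mol; the sum with the median, 24.8 kcal/mol, is 0.2 kcal/mol off, within the allowance. The 137 steps counted include this step.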